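`C[C@@H:1]1[O:6][C:3](=O)[CH2:2][CH:5]=[C:4]1c1ccc(Br)cc1`

Read the drawing before believing anything. C1 carries a methyl group and is bonded to O6 and to C4. C4 carries the bromophenyl ring and stands double-bonded to C5. C2 is a methylene group between C5 and the carbonyl carbon C3, and C3 is bonded to O6. The ring that holds the ester group has six atoms.

The step as drawn is `C[C@@H:1]1[O:6][C:3](=O)[CH2:2][CH:5]=[C:4]1c1ccc(Br)cc1>>C/[CH:1]=[C:4](/c1ccc(Br)cc1)[CH:5]=[CH2:2].O=[C:3]=[O:6]`. As drawn, from left to right, this step is a retro-hetero-Diels-Alder loss of carbon dioxide from a 3,6-dihydro-2-pyranone to a diene. Two bonds break, C2-C3 and C1-O6. On the drawing, C2-C5 rises to a double bond, C4-C1 rises to a double bond, O6-C3 rises to a double bond, and C5-C4 drops to a single bond.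

The forecaster reasoned that both breaking bonds would stretch in the same transition region, and that a single transition state would carry the path in one stage. It argued that loosening C1-O6 would give C1 allylic and partly benzylic character, and that C2-C3 would have less to gain; the benzylic part was a mistake, since the aryl ring sits on C4 and C1 is only allylic. The forecaster concluded that C1-O6 would change before C2-C3. It judged the step roughly thermoneutral in electronic energy, so the transition state should sit near the middle of the path. The forecaster thought the step would be demanding, and it reasoned that conjugation with the aryl ring would lower the cost somewhat.

Now the calculation has to be heard. The level is B3LYP-D3(BJ)/def2-SVP in the gas phase and the energies are given in electronic energy, unless something else is named; a barrier is counted from the minimum at the reactant end of the path. By bond order is meant the Wiberg bond order in the IAO basis.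

What do C2-C3 and C1-O6 look like at the start? At 3% of the stretch of the path in which the bonds change the electronic energy at B3LYP-D3(BJ)/def2-SVP in the gas phase is 14.9 kcal/mol above the minimum at the reactant end of the path, with C2-C3 at 1.53 Å (bond order 0.94), C1-O6 at 1.61 Å (0.83).

Where does the transition state lie? The transition state lies at 55% of the stretch of the path in which the bonds change. The blind forecast that the transition state would be central holds: judged by how far the bond changes have come, the transition state is central.

And how much is left of C2-C3 and C1-O6 at that saddle point? At 55% of the stretch of the path in which the bonds change the electronic energy at B3LYP-D3(BJ)/def2-SVP in the gas phase is 44.7 kcal/mol above the minimum at the reactant end of the path, with C2-C3 at 1.81 Å (bond order 0.58), C1-O6 at 2.21 Å (0.25). The point at 55% of that stretch is not the path's end: its energy stands 42.1 kcal/mol above the minimum at the product end of the path. The calculation gives a reaction energy in electronic energy between the minima at the two ends of the path at B3LYP-D3(BJ)/def2-SVP in the gas phase that comes to 2.6 kcal/mol.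

Do C1-O6 and C2-C3 change at one moment, or does one go first? C1-O6 reaches half of its change at 41% of the stretch of the path in which the bonds change, and C2-C3 reaches half of its change at 61% of that stretch. The blind forecast that C1-O6 would change before C2-C3 along the path holds: along the path C1-O6 changes before C2-C3. At the transition state, C2-C3 is less advanced than C1-O6. For the form of the path, the blind forecast that the path would run in one stage holds: the path has a single stage.

How high is the climb, then? Beside a barrier of 44.7 kcal/mol in electronic energy above the minimum at the reactant end of the path at B3LYP-D3(BJ)/def2-SVP in the gas phase stands a barrier of 50.6 kcal/mol in electronic energy above the minimum at the reactant end of the path at ωB97M-V/def2-TZVP//B3LYP-D3(BJ)/def2-SVP in the gas phase. The blind forecast of 37.0 kcal/mol for the barrier in electronic energy above the minimum at the reactant end of the path at B3LYP-D3(BJ)/def2-SVP in the gas phase was 7.7 kcal/mol too low.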